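The forecaster could see the two drawn structures, the list of bonds that change, and the method that was to be applied. It could see no energy, no geometry and no bond order. What the drawings show is plain enough. In the reactant `[H]/[N:8]=[C:4](\N)[C:9](C)(O)[C:1](N)=O` the carbamoyl carbon C1 hangs on C9, a carbon that also carries a methyl group, a hydroxyl group and the amidine carbon C4. The imine nitrogen N8 is doubly bonded to C4. In the product `C/[C:9](O)=[C:4](\N)[NH:8][C:1](N)=O` the carbamoyl group has moved over to N8. N8-C1 forms and C1-C9 breaks. C4-C9 rises to a double bond, and N8-C4 drops to a single bond. C9 and N8 are both neighbours of C4, so the reacting atoms C1, C9, C4 and N8 close a ring of four at the transition state.

The forecaster pictured the lone pair on N8 attacking C1 while the link from C1 to C9 stretched and finally gave way. It reasoned that the electrons left on C9 would be taken up by the new double bond toward C4, with help from the hydroxyl group. The forecaster thought of the nitrogen as a good nucleophile and of the carbonyl carbon as a reasonable acceptor. Against that, the forecaster argued that the small ring would be costly, that both bonds to C1 would have to be partial at once, and that the carbon-carbon bond to be cut should be a strong one. From this balance it guessed its barrier. For the geometry, the forecaster expected the breaking bond to be stretched beyond an ordinary single bond. The new bond to nitrogen was expected to be the shorter of the two but still long, since the forecaster reasoned that attack on a carbonyl would advance before the carbon leaves. With both bonds thought to be about midway, the forecaster expected a central transition state.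

Now to the optimised saddle point, which has a single imaginary frequency of 466i cm-1. The new bond comes up with N8-C1 measuring 1.49 Å at the transition state, to be set beside N8-C1 measuring 1.41 Å at the product end of the path. On that distance, the blind forecast of 1.95 Å for N8-C1 at the transition state came out 0.46 Å too long. The old bond starts with C1-C9 measuring 1.56 Å at the reactant end of the path, and the saddle point shows C1-C9 measuring 2.00 Å at the transition state. The forecast of 2.10 Å for C1-C9 came out 0.10 Å too long, which counts as a hit.

The motion across the top can be split between the two bonds: of the stretching of the two forming and breaking bonds in the imaginary mode, C1-C9 makes up 95%, and of the stretching of the two forming and breaking bonds in the imaginary mode, N8-C1 makes up 5%.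

How much does the crossing cost? A word on conventions comes before the answer: unless something else is named, an energy here is an electronic energy at ωB97M-V/def2-TZVP on geometries from B3LYP-D3(BJ)/def2-SVP in the gas phase, and a barrier is counted from the minimum at the reactant end of the path. The climb comes out as a 64.3 kcal/mol barrier in electronic energy above the minimum at the reactant end of the path at ωB97M-V/def2-TZVP//B3LYP-D3(BJ)/def2-SVP in the gas phase. For this height, the blind forecast of 32.0 kcal/mol for the barrier in electronic energy above the minimum at the reactant end of the path at ωB97M-V/def2-TZVP//B3LYP-D3(BJ)/def2-SVP in the gas phase came out 32.3 kcal/mol too low. The far side of the path lies at a 12.1 kcal/mol reaction energy in electronic energy between the minima at the two ends of the path at ωB97M-V/def2-TZVP//B3LYP-D3(BJ)/def2-SVP in the gas phase.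

What remains is where on the way from reactant to product the saddle point sits. For this question, charges are IAO charges and bond orders are Wiberg bond orders in the IAO basis, at B3LYP-D3(BJ)/def2-SVP. The bond to nitrogen carries an N8-C1 bond order of 0.87 at the transition state, and the bond to carbon keeps a C1-C9 bond order of 0.44. Counted as progress, N8-C1 stands at 81% of its change in bond order, while C1-C9 stands at 52% of its change in bond order. Within the amidine part the calculation finds a C4-C9 bond order of 1.13 and an N8-C4 bond order of 1.33. The nitrogen begins as N8 with a charge of -0.56 e at the reactant end of the path and reaches the top as N8 with a charge of -0.32 e at the transition state. Over both bonds to C1, the two forming and breaking bonds have made 66% of their change in bond order on average. Regarding the position of the summit, the blind forecast that the transition state would be central does not hold: the saddle point is late.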